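The forecaster's first thought on seeing `C1CC1[N+:6](=[CH2:1])[O-:8].CCOC[C:3]#[CH:9]>>CCOC[C:3]1=[CH:9][O:8][N:6](C2CC2)[CH2:1]1` was that one five-membered ring should close in a single act. It thought that this ring would hold oxygen and nitrogen side by side.

As drawn, from left to right, this step is a 1,3-dipolar cycloaddition of a nitrone to an alkyne. Partner A is `[CH2:1]=[N+:6]([O-:8])C1CC1`, which bears C1, N6 and O8, and partner B is `[CH:9]#[C:3]COCC`, which bears C3 and C9.

I read the structures before anything else. C1 is a bare methylene end, bonded to N6. N6 bears O8 and a cyclopropyl group. N6 carries a formal positive charge, and O8 a formal negative one. C3 and C9 are joined by the triple bond. C3 carries the chain with the ether oxygen. C9 carries only its hydrogen. Two bonds form: C1-C3 and O8-C9. C1-N6 drops to a single bond. C3-C9 drops to a double bond. The new ring runs C1, C3, C9, O8, N6 and back to C1. I commit to that map and go on.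

Now I follow the forecaster, with no number in hand. The forecaster judged that C1 would be very open with no substituent on it. It reasoned that C9 would be the accessible end of partner B. The forecaster reasoned that O8 should reach that terminal carbon readily. It expected C1 to meet the substituted carbon C3 on this path. The forecaster expected the ether oxygen to give no strong polarisation. It pictured a fairly synchronous transition state. It expected C1-C3 to be a little shorter than O8-C9. It guessed a figure for each of the two. The forecaster expected an early transition state because the second pi bond of the alkyne should stay intact and the loss of linearity should be partial. For the height the forecaster reasoned from the unsubstituted nitrone to the electronic barrier. It expected the entropic cost of uniting two molecules to come on top of that. It guessed one figure for the free energy barrier.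

I turn to the calculation and take the saddle point. The calculation locates a single imaginary frequency of 397i cm-1 there. The path has a single stage. I look at the motion in that mode. Of the stretching of the two forming bonds in the imaginary mode, C1-C3 makes up 62%.

Now I measure the carbon-carbon bond. The optimised structure has C1-C3 measuring 2.16 Å at the transition state. The forecast of 2.20 Å for C1-C3 turned out 0.04 Å too long, which counts as a hit. The carbon-oxygen bond comes next. In the same structure I read O8-C9 measuring 2.10 Å. On this distance, the forecast of 2.30 Å for O8-C9 turned out 0.20 Å too long. The guess that C1-C3 would be a little shorter than O8-C9 did not hold. In the closed ring the same two bonds show C1-C3 measuring 1.51 Å at the product end of the path and O8-C9 measuring 1.36 Å.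

Distances alone leave me short of a scale, so I fix one. By bond order is meant the Wiberg bond order in the IAO basis, by charge the IAO charge, at B3LYP-D3(BJ)/def2-SVP. At the saddle point I read C1-C3 with a bond order of 0.36 at the transition state and O8-C9 with a bond order of 0.33. The old framework stands at C1-N6 with a bond order of 1.38, C3-C9 with a bond order of 2.46 and N6-O8 with a bond order of 1.23. I want progress now, bond by bond. C1-C3 has covered 36% of the way to its product bond order. O8-C9 has covered 30% of the way to its product bond order. On average the two forming bonds stand at 33% of their change in bond order. As for the look of the saddle point, the blind forecast that the transition state would be early holds: the transition state is early.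

Now the energies. The setting, unless another is named: free energy (harmonic, 1 atm), ωB97M-V/def2-TZVP//B3LYP-D3(BJ)/def2-SVP, the gas phase, with a barrier measured from the separated molecules. I begin with the orbitals of the two partners. One pairing shows a gap of 6.7 eV from the HOMO of partner A to the LUMO of partner B at B3LYP-D3(BJ)/def2-SVP. The opposite pairing shows a gap of 6.5 eV from the HOMO of partner B to the LUMO of partner A at B3LYP-D3(BJ)/def2-SVP. The step as drawn comes out with a reaction energy of -34.5 kcal/mol at ωB97M-V/def2-TZVP//B3LYP-D3(BJ)/def2-SVP in the gas phase, in free energy (harmonic, 1 atm), between the separate, relaxed molecules of the two sides. I go to the top of the path. One set of structures, the saddle point and the minima on both sides as optimised at B3LYP-D3(BJ)/def2-SVP, gives a barrier in free energy (harmonic, 1 atm) above the separated molecules in the gas phase of 23.0 kcal/mol at B3LYP-D3(BJ)/def2-SVP, 27.6 kcal/mol at M06-2X/6-311+G(d,p), 25.2 kcal/mol at PBE0-D3(BJ)/def2-TZVP, 29.5 kcal/mol at ωB97X-D/def2-TZVP and 28.0 kcal/mol at ωB97M-V/def2-TZVP. The blind forecast of 27.0 kcal/mol for the barrier in free energy (harmonic, 1 atm) above the separated molecules at ωB97M-V/def2-TZVP//B3LYP-D3(BJ)/def2-SVP in the gas phase turned out 1.0 kcal/mol too low, which counts as a hit.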